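`Fc1cccc([N:3]=[N+:8]=[N-:4])c1.C[C:9](C)=[CH:1]OC(F)(F)F`

Note to self: read the drawing before touching any energy. C1 carries one hydrogen and the trifluoromethoxy group, and C9 carries two methyl groups; C1 and C9 are the two alkene carbons. In the azide, N3 is bonded to the ring bearing a meta fluorine, N8 is the central nitrogen and N4 is the terminal one. The reaction as drawn: `Fc1cccc([N:3]=[N+:8]=[N-:4])c1.C[C:9](C)=[CH:1]OC(F)(F)F>>C[C:9]1(C)[N:4]=[N:8][N:3](c2cccc(F)c2)[C@@H:1]1OC(F)(F)F`. As drawn, from left to right, this step is a 1,3-dipolar cycloaddition of an azide to an alkene.

N3-C1 and N4-C9 are the two bonds that form. C1-C9 drops to a single bond, and so does N3-N8. In the product, C1, C9, N4, N8 and N3 make a five-membered ring, so the oxygen-bearing carbon sits on the aryl-bound nitrogen and C9 sits on the terminal one.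

The forecaster reasoned that the trifluoromethyl would pull density off the oxygen, so the alkene should be only mildly activated. The trifluoromethoxy group should be a much weaker donor than an ordinary alkoxy group. The meta fluorine was thought to help only slightly. The forecaster expected an added cost from the two methyl groups at C9. The barrier should sit somewhat above what a simple terminal enol ether would give. The forecaster reasoned that new sigma bonds would replace pi bonds, so the step should be exothermic. It expected less release than a route to a triazole would give, since the product would be a partly saturated ring with a quaternary C9.

Now the energies. Unless the sentence names something else, read every energy as electronic energy at ωB97M-V/def2-TZVP on geometries from B3LYP-D3(BJ)/def2-SVP in the gas phase and every barrier as measured from the separated molecules. At the transition state the reacting atoms form a ring of five atoms. That saddle point stands at a barrier of 21.8 kcal/mol at ωB97M-V/def2-TZVP//B3LYP-D3(BJ)/def2-SVP in the gas phase, in electronic energy, above the separated molecules. The blind forecast of 23.0 kcal/mol for the barrier in electronic energy above the separated molecules at ωB97M-V/def2-TZVP//B3LYP-D3(BJ)/def2-SVP in the gas phase proved 1.2 kcal/mol too high, which counts as a hit.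

Next kind of energy: the calculation has a barrier of 22.5 kcal/mol at ωB97M-V/def2-TZVP//B3LYP-D3(BJ)/def2-SVP in the gas phase, in electronic energy with zero-point energy, above the separated molecules. The enthalpy of activation is the enthalpy difference between the saddle point and the separated molecules: the electronic energy difference plus the zero-point and thermal terms and the pressure-volume term. For this step the value is a barrier of 22.1 kcal/mol at ωB97M-V/def2-TZVP//B3LYP-D3(BJ)/def2-SVP in the gas phase, in enthalpy, above the separated molecules. At B3LYP-D3(BJ)/def2-SVP in the gas phase, enthalpy in place of electronic energy moves the barrier, counted from the separated molecules, by 0.3 kcal/mol: the two values count as about the same.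

Free energy comes next, and the harmonic treatment yields a barrier of 35.3 kcal/mol at ωB97M-V/def2-TZVP//B3LYP-D3(BJ)/def2-SVP in the gas phase, in free energy (harmonic, 1 atm), above the separated molecules. At B3LYP-D3(BJ)/def2-SVP in the gas phase, free energy (harmonic, 1 atm) in place of electronic energy raises the barrier, counted from the separated molecules, by 13.5 kcal/mol. Treating the low modes after Grimme brings a barrier of 36.8 kcal/mol at ωB97M-V/def2-TZVP//B3LYP-D3(BJ)/def2-SVP in the gas phase, in free energy (low modes after Grimme, 1 atm), above the separated molecules. The other standard state gives a barrier of 33.4 kcal/mol at ωB97M-V/def2-TZVP//B3LYP-D3(BJ)/def2-SVP in the gas phase, in free energy (harmonic, 1 M), above the separated molecules. With both changes in place, the saddle point stands at a barrier of 35.0 kcal/mol at ωB97M-V/def2-TZVP//B3LYP-D3(BJ)/def2-SVP in the gas phase, in free energy (low modes after Grimme, 1 M), above the separated molecules.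

Now where the step leads. The path ends on a -28.3 kcal/mol reaction energy at ωB97M-V/def2-TZVP//B3LYP-D3(BJ)/def2-SVP in the gas phase, in electronic energy, between the minima at the two ends of the path. The geometry calculation returns a -22.5 kcal/mol reaction energy at B3LYP-D3(BJ)/def2-SVP in the gas phase, in electronic energy, between the minima at the two ends of the path. The full reaction shows a -34.2 kcal/mol reaction energy at ωB97M-V/def2-TZVP//B3LYP-D3(BJ)/def2-SVP in the gas phase, in electronic energy, between the separate, relaxed molecules of the two sides. The blind forecast of -25.0 kcal/mol for the reaction energy in electronic energy between the separate, relaxed molecules of the two sides at ωB97M-V/def2-TZVP//B3LYP-D3(BJ)/def2-SVP in the gas phase proved 9.2 kcal/mol too high.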